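Which bonds have to be made and which broken in `CC(C)(C)[C:1](=[CH2:3])[N-:9][N+:7]#[C:6]C>>CC(C)(C)[C:1]1=[N:9][N:7]=[C:6](C)[CH2:3]1`? The step drawn here, read from left to right, is a 1,5-electrocyclisation of an N-vinyl nitrile imine. Here is your answer: one bond forms, C6-C3, no bond breaks outright, and the others change their order. Let us walk along the reactant so that you can see this for yourself. What is this molecule? It is an open chain with two formal charges. Start at the methylene end, C3, which carries two hydrogens and is doubly bonded to C1. C1 bears a tert-butyl group and is singly bonded to N9. N9 carries the formal negative charge and is singly bonded to N7. N7 carries the formal positive charge and is triply bonded to C6, and C6 bears a methyl group. Where are the ends of the reacting chain? You have C3 at one end and C6 at the other, and these are the two carbons you must join. What becomes of the multiple bonds when you join them? C1-C3 drops to a single bond. N9-C1 rises to a double bond. C6-N7 drops to a double bond. And the charges? The product is drawn with none. What do you have now? You have a five-membered ring, closed by the new C6-C3 bond, in which C3 is a methylene group between C1 with its tert-butyl group and C6 with its methyl group. Gas phase, electronic energies, barriers from the reactant at its lowest located minimum; the geometries come from B3LYP-D3(BJ)/def2-SVP. Between M06-2X/def2-TZVP and ωB97M-V/def2-TZVP this step's barrier moves by -4.0 kcal/mol: from 18.6 kcal/mol to 14.6 kcal/mol. Over 52 steps of the class, computed alike, that change has a median of -4.8 kcal/mol; its middle eight tenths run from -5.1 kcal/mol to -3.7 kcal/mol: this step lies inside that span. The barrier at M06-2X/def2-TZVP with the class's median added came within 1.1 kcal/mol of the barrier at ωB97M-V/def2-TZVP in eight of ten or more of these steps: allow for as much on a next step of the class. On this step itself 18.6 kcal/mol with the median added gives 13.8 kcal/mol, 0.8 kcal/mol from the 14.6 kcal/mol at ωB97M-V/def2-TZVP: within that allowance; with nothing added the two barriers lie 4.0 kcal/mol apart; this step is itself among the 52 steps counted.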